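The ring of atoms in which the bonds change is what I look for in `CC(=O)[N-:6]/[N+:4](C)=[N:7]/C(F)F.CO[C:8]#[CH:9]>>CO[C:8]1=[CH:9][N:6](C(C)=O)[N:4](C)[N:7]1C(F)F`. At the saddle point that ring has five atoms: N6, N4 and N7 from the nitrogen chain of the left-hand molecule, and C8 and C9 from the triple bond of the right-hand one. The step drawn here, read from left to right, is a 1,3-dipolar cycloaddition of an azimine to an alkyne.

Take the left-hand molecule. Its three nitrogens stand in a row, with N4 in the middle. N4 carries the formal positive charge and a methyl group. It is joined to N7 by a double bond and to N6 by a single bond. N6, at one end of the chain, carries the formal negative charge and an acetyl group, attached through the carbonyl carbon. N7, at the other end, carries a difluoromethyl group. So the two ends of the chain bear different groups, and one end is charged as drawn while the other is not.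

The right-hand molecule is an alkyne with two different ends as well. C8 carries a methoxy group through its oxygen, C9 carries a single hydrogen, and the two carbons are joined by a triple bond.

Now the step itself. Two bonds form, and each joins an end of the nitrogen chain to a carbon of the alkyne. N7-C8 is a new bond, between the nitrogen with the difluoromethyl group and the carbon with the methoxy group. N6-C9 is a new bond, between the nitrogen with the acetyl group and the carbon with the hydrogen. No bond is drawn as breaking. N7-N4 drops to a single bond. C8-C9 goes from a triple bond to a double bond. The formal charges on N6 and N4 are gone from the product as drawn.

In the product, C9 and C8 close the chain of N6, N4 and N7 into a ring. Every atom of that ring keeps the group it brought: acetyl on N6, methyl on N4, difluoromethyl on N7, methoxy on C8 and hydrogen on C9. The methoxy carbon now stands next to the difluoromethyl nitrogen, and the carbon with the hydrogen stands next to the acetyl nitrogen.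

How far a bond has come means the share that it has made of its change in Wiberg bond order between the path's two ends; energies are electronic, at B3LYP-D3(BJ)/def2-SVP, in the gas phase, counted from the complex of the two partners. 14.5 kcal/mol is the barrier, -67.0 kcal/mol the reaction energy. The saddle point in numbers: N7-C8 2.12 Å (bond order 0.30) and N6-C9 2.28 Å (bond order 0.26). The 158 steps of its class, computed alike, have a median of 30% for how far the two forming bonds have come at the saddle point, and eight of ten lie between 28% and 32%; here it is 28% on the mean: this step lies at the lower edge of that span, within a point of its end. Cut in two at their median reaction energy, -51.5 kcal/mol, these steps stand so: the more downhill half has its saddle points at a median of 29%, the other half at 30%: within a point of each other: in this class the two halves do not part; this step is of the more downhill half. Taken class by class, 87 classes computed alike: the classes' saddle points lie at a median of 27% in the third with the most downhill median reaction energies (-107.9 kcal/mol to -31.5 kcal/mol), 39% in the middle third, 51% in the third at the uphill end (-9.5 kcal/mol to +39.7 kcal/mol); this step's class, at -51.5 kcal/mol, belongs to the first third; for related steps textbooks know this direction, the more downhill the earlier the saddle point, as the Hammond postulate. Eight of ten or more of the steps of this step's class keep within 2 points of its median; allow for as much on a next step of the class.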